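Read the groups off the structures: `N#Cc1ccc([C@@H:1]2[CH2:7][C:3](=O)[CH2:4]2)cc1>>N#Cc1ccc([CH:1]=[CH2:4])cc1.O=[C:3]=[CH2:7]`. As drawn, from left to right, this step is a [2+2] cycloreversion of a cyclobutanone to a ketene and an alkene. The starting material `N#Cc1ccc([CH:1]2[CH2:7][C:3](=O)[CH2:4]2)cc1` is a cyclobutanone, and its ring has four carbons. C1 carries one hydrogen and a benzene ring, and that benzene ring bears a cyano group para to C1. C3 is the ketone carbon and bears the oxygen. C4 and C7 are methylene groups, each bonded to both C1 and C3, and C1 stands across the ring from C3. The two bonds that break, C7-C1 and C4-C3, lie on opposite sides of the ring. C1-C4 rises to a double bond, and C7-C3 rises to a double bond. The product holding C1 and C4 is `[CH2:4]=[CH:1]c1ccc(C#N)cc1`, a substituted styrene; C1 is its aryl-bearing alkene carbon and C4 its terminal methylene end. The other product is the ketene `[CH2:7]=[C:3]=O`, where C3 is double-bonded to C7 and to the oxygen, and C7 is a methylene end. Every structure stays as optimised in the gas phase; a solvent model changes the energy alone; the level is B3LYP-D3(BJ)/def2-SVP throughout, and the kind of energy is electronic; every barrier is taken from the reactant at its lowest located minimum. This step has a barrier of 39.7 kcal/mol in a conductor-like polarizable continuum model of acetonitrile and one of 40.7 kcal/mol in the SMD (solvation model based on density) continuum model of acetonitrile: the change of model shifts the barrier by +1.0 kcal/mol. In the class as counted, 53 steps, the median shift of the barrier is +1.1 kcal/mol; eight of ten lie between +0.8 kcal/mol and +1.4 kcal/mol; this step belongs to those counted and lies within that span. If a further step of this class is in question, the barrier in the SMD model of acetonitrile is estimated as the one in the conductor-like model of acetonitrile plus 1.1 kcal/mol; the margin on that is 0.3 kcal/mol (so far does the span reach from its median); no error of a continuum model is in that margin, only the spread of the shift. On the present step 39.7 kcal/mol plus 1.1 kcal/mol comes out at 40.8 kcal/mol, beside 40.7 kcal/mol computed in the SMD model of acetonitrile, a distance of 0.1 kcal/mol, inside the margin; with nothing added the gap would be 1.0 kcal/mol.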